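The bonds to make in `C[N:6]=[N+:8]=[N-:4].Fc1c(F)c(F)c([C:9]#[CH:3])c(F)c1F>>C[n:6]1[n:8][n:4][c:9](-c2c(F)c(F)c(F)c(F)c2F)[cH:3]1` are N6-C3 and N4-C9. N6 is the nitrogen that carries the methyl group of `C[N:6]=[N+:8]=[N-:4]`, N4 is the terminal nitrogen, and C3 and C9 are the two carbons of the triple bond in `[CH:3]#[C:9]c1c(F)c(F)c(F)c(F)c1F`. With those two bonds in place, a five-membered ring of N6, N8, N4, C9 and C3 closes.

Now change one thing: `[CH:3]#[C:9]c1cccc(OC)c1` takes the place of `[CH:3]#[C:9]c1c(F)c(F)c(F)c(F)c1F`. The azide stays, and the pentafluorophenyl group on C9 gives way to a 3-methoxyphenyl group. So the change sits directly on C9, a carbon that takes on a new bond, while C3 at the other end of the triple bond carries a hydrogen in both members.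

How high is the barrier in each member? At the transition state, what happens at N4-C9, on the carbon with the group, and what happens at N6-C3, on the other carbon?

For the energies here, the level is ωB97M-V/def2-TZVP//B3LYP-D3(BJ)/def2-SVP in the gas phase and the energies are given in electronic energy, unless something else is named; a barrier is counted from the separated molecules. With the group swapped, from the pentafluorophenyl member to the 3-methoxyphenyl member the barrier in electronic energy above the separated molecules at ωB97M-V/def2-TZVP//B3LYP-D3(BJ)/def2-SVP in the gas phase goes up by 1.8 kcal/mol, from 18.7 kcal/mol to 20.5 kcal/mol.

Next come the transition states, beginning at the carbon that carries the group. The pentafluorophenyl member has N4-C9 at 2.31 Å at the transition state of the pentafluorophenyl member, and the 3-methoxyphenyl member has N4-C9 at 2.28 Å at the transition state of the 3-methoxyphenyl member. Now the other new bond, at C3: N6-C3 at the transition state of the pentafluorophenyl member, 2.08 Å, is shorter than that bond at the transition state of the 3-methoxyphenyl member, 2.15 Å. Within each member, N4-C9 at the transition state of the pentafluorophenyl member, 2.31 Å, is longer than N6-C3, 2.08 Å, and N4-C9 at the transition state of the 3-methoxyphenyl member, 2.28 Å, is longer than N6-C3, 2.15 Å.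

For what comes next, the bond orders are of Wiberg's kind, in the IAO basis, at B3LYP-D3(BJ)/def2-SVP. How much of the bond change is done at the transition state? The mean share of their change in bond order that the two forming bonds have made at the transition state of the pentafluorophenyl member, 22%, and that at the transition state of the 3-methoxyphenyl member, 21%, are about the same, and the transition state is early in both members. How evenly do the two bonds form? The synchronicity at the transition state of the 3-methoxyphenyl member, 0.93, is larger than that at the transition state of the pentafluorophenyl member, 0.85, and N6-C3 and N4-C9 are about equally far along at the transition state of the 3-methoxyphenyl member.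

Both members end at a ring: `Cn1cc(-c2c(F)c(F)c(F)c(F)c2F)nn1` and `COc1cccc(-c2cn(C)nn2)c1`. For these two ends of the step, the reaction energy in electronic energy between the separate, relaxed molecules of the two sides at ωB97M-V/def2-TZVP//B3LYP-D3(BJ)/def2-SVP in the gas phase for the pentafluorophenyl member, -75.7 kcal/mol, and that for the 3-methoxyphenyl member, -76.5 kcal/mol, are about the same.

Does the N6-C3 distance go along with the barrier in this pair?

In this pair the lower barrier in electronic energy above the separated molecules at ωB97M-V/def2-TZVP//B3LYP-D3(BJ)/def2-SVP in the gas phase goes with the shorter N6-C3 distance at the transition state.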